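`C[SiH:2](C)[CH2:7][C:1](c1ccc(C(F)F)cc1)=[O:4]`

The two bonds at stake are Si2-O4 and Si2-C7, and the drawing shows which one is made and which one is broken: `C[SiH:2](C)[CH2:7][C:1](c1ccc(C(F)F)cc1)=[O:4]>>C[SiH:2](C)[O:4][C:1](c1ccc(C(F)F)cc1)=[CH2:7]`. The step drawn here, read from left to right, is a 1,3-shift of a silyl group from carbon to oxygen.

The starting molecule is a ketone. Its carbonyl carbon, C1, carries a double bond to O4 and two single bonds to carbon: one to an aromatic ring and one to the methylene carbon C7. C7 links the ketone to silicon, and it bears two hydrogens, C1 and Si2. Si2 carries four substituents: two methyl groups, one hydrogen and C7. The two methyl groups and the hydrogen stay on silicon on both sides of the arrow, so the group that travels is a dimethylsilyl group. The aromatic ring is a six-membered benzene ring with two substituents para to each other: the ketone carbon C1 on one side and a difluoromethyl group on the other. The carbon of that group bears two fluorines and one hydrogen, and the group is drawn alike on both sides of the arrow. Neither side carries a formal charge.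

Between the two structures, Si2-C7 breaks and Si2-O4 forms. C1-O4 drops to a single bond, and C7-C1 rises to a double bond. The product is a silyl enol ether: O4 now bridges Si2 and C1, and C7 is a terminal methylene doubly bonded to C1, which keeps the aromatic ring.

The geometries come from B3LYP-D3(BJ)/def2-SVP; the barriers, electronic energies in the gas phase, count from the reactant at its lowest located minimum. The barrier of this step: 32.2 kcal/mol at B3LYP-D3(BJ)/def2-SVP; 28.5 kcal/mol at ωB97M-V/def2-TZVP; the move, -3.7 kcal/mol. Of its class 83 steps are computed alike: for them that move has a median of -3.5 kcal/mol, and eight of ten lie between -4.1 kcal/mol and -2.8 kcal/mol: this step lies inside that span. Add the class's median to a barrier at B3LYP-D3(BJ)/def2-SVP: in eight of ten or more of these steps the sum lay within 0.7 kcal/mol of the barrier at ωB97M-V/def2-TZVP; on a next step of the class allow for as much. For this step too the sum came within the allowance: 28.7 kcal/mol, 0.2 kcal/mol from its barrier at ωB97M-V/def2-TZVP; with nothing added the two barriers lie 3.7 kcal/mol apart; this step is itself among the 83 steps counted.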